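One position changes in this series: the carbon that carries two methyl groups and the triple bond bears a different group in each member. Five groups are tried there: nitro, trifluoroacetyl, trifluoromethyl, trimethylsilyl and 3-furyl.

What do all five share? The nitro member shows the reaction as drawn: `O=[C:5]=[C:9](Cl)Cl.CC(C)([N+](=O)[O-])[C:4]#[CH:6]>>CC(C)([N+](=O)[O-])[C:4]1=[CH:6][C:5](=O)[C:9]1(Cl)Cl`. The partner `O=[C:5]=[C:9](Cl)Cl` serves in all five, and the molecule with the triple bond is what differs, here `[CH:6]#[C:4]C(C)(C)[N+](=O)[O-]` and, in the trimethylsilyl member, `[CH:6]#[C:4]C(C)(C)[Si](C)(C)C`. Two bonds form, C9-C4 and C5-C6. C9 carries both chlorine atoms, C5 carries the oxygen, C4 is the inner end of the triple bond and C6 is its terminal end, with the hydrogen. C9-C5 drops to a single bond, and C6-C4 is drawn triple on one side and double on the other. The product `CC(C)(C1=CC(=O)C1(Cl)Cl)[N+](=O)[O-]` holds a ring of four carbon atoms with a ketone in it, and the group under study stays outside that ring.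

Where does the difference sit? The varied group stands on the carbon joined to C4, so it touches neither C4 nor C6 directly, and two bonds lie between C4 and the atom through which the group is attached. How do the groups sort as drawn? That attaching atom is nitrogen in the nitro member, silicon in the trimethylsilyl member and carbon in the other three. Among those three, the trifluoromethyl and trifluoroacetyl groups each hold three fluorine atoms, the trifluoroacetyl group also holds a carbonyl, and the 3-furyl group is a five-membered ring with one oxygen atom. The nitro group alone carries formal charges.

How high is the climb to the transition state in each member? Unless something else is named, barriers are counted from the separated molecules and given in electronic energy, in the gas phase, at ωB97M-V/def2-TZVP//B3LYP-D3(BJ)/def2-SVP. In rising order of the barrier in electronic energy above the separated molecules at ωB97M-V/def2-TZVP//B3LYP-D3(BJ)/def2-SVP in the gas phase: the trimethylsilyl member, 8.9 kcal/mol; the 3-furyl member, 13.8 kcal/mol; the trifluoroacetyl member, 15.0 kcal/mol; the trifluoromethyl member, 16.7 kcal/mol, and the nitro member, 17.4 kcal/mol, about the same. Across the five, the calculation finds a range of 8.5 kcal/mol between the lowest and the highest value of the barrier in electronic energy above the separated molecules at ωB97M-V/def2-TZVP//B3LYP-D3(BJ)/def2-SVP in the gas phase in the series. Beside it stands a range of 6.8 kcal/mol between the lowest and the highest value of the barrier in electronic energy above the separated molecules at B3LYP-D3(BJ)/def2-SVP in the gas phase in the series.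

Does the energy of the whole step shift from member to member as well? Closing the ring comes to a reaction energy of -57.1 kcal/mol in electronic energy between the separate, relaxed molecules of the two sides at ωB97M-V/def2-TZVP//B3LYP-D3(BJ)/def2-SVP in the gas phase for the nitro member. Beside it stands a reaction energy of -56.5 kcal/mol in electronic energy between the separate, relaxed molecules of the two sides at ωB97M-V/def2-TZVP//B3LYP-D3(BJ)/def2-SVP in the gas phase for the trifluoroacetyl member. The calculation then places a reaction energy of -56.5 kcal/mol in electronic energy between the separate, relaxed molecules of the two sides at ωB97M-V/def2-TZVP//B3LYP-D3(BJ)/def2-SVP in the gas phase for the trifluoromethyl member. Next comes a reaction energy of -57.5 kcal/mol in electronic energy between the separate, relaxed molecules of the two sides at ωB97M-V/def2-TZVP//B3LYP-D3(BJ)/def2-SVP in the gas phase for the trimethylsilyl member. The series is complete with a reaction energy of -57.6 kcal/mol in electronic energy between the separate, relaxed molecules of the two sides at ωB97M-V/def2-TZVP//B3LYP-D3(BJ)/def2-SVP in the gas phase for the 3-furyl member.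

What does the transition state look like? The bond orders are of Wiberg's kind, in the IAO basis and the charges are IAO charges, at B3LYP-D3(BJ)/def2-SVP. The transition state is early in all five members. The two new bonds can be followed member by member. The two forming bonds have made 30% of their change in bond order on average at the transition state of the nitro member, and the two forming bonds have made 28% of their change in bond order on average at the transition state of the trifluoroacetyl member. The two forming bonds have made 29% of their change in bond order on average at the transition state of the trifluoromethyl member, and the two forming bonds have made 22% of their change in bond order on average at the transition state of the trimethylsilyl member. The two forming bonds have made 29% of their change in bond order on average at the transition state of the 3-furyl member.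

Which of the two new bonds has come further? Two members can stand for the question here: at the transition state of the nitro member, C5-C6 is further along than C9-C4, and at the transition state of the trimethylsilyl member, C5-C6 is further along than C9-C4.

How evenly do the two bonds change? The optimised structures have a synchronicity of 0.34 at the transition state of the nitro member, a synchronicity of 0.34 at the transition state of the trifluoroacetyl member and a synchronicity of 0.35 at the transition state of the trifluoromethyl member. For the remaining two, the calculation finds a synchronicity of 0.23 at the transition state of the trimethylsilyl member and a synchronicity of 0.29 at the transition state of the 3-furyl member.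

What charge does the carbon with the hydrogen bear from member to member? The saddle points hold -0.14 e on C6 at the transition state of the nitro member, -0.16 e on C6 at the transition state of the trifluoroacetyl member and -0.16 e on C6 at the transition state of the trifluoromethyl member. The other two members carry -0.20 e on C6 at the transition state of the trimethylsilyl member and -0.18 e on C6 at the transition state of the 3-furyl member.

Now the bond at C4, the atom closest to the varied group. What separates C9 from C4 when the molecules stand at the saddle point? The optimised geometries put a C9-C4 distance of 2.91 Å at the transition state of the nitro member, a C9-C4 distance of 2.84 Å at the transition state of the trifluoroacetyl member and a C9-C4 distance of 2.87 Å at the transition state of the trifluoromethyl member. Next come a C9-C4 distance of 2.96 Å at the transition state of the trimethylsilyl member and a C9-C4 distance of 2.93 Å at the transition state of the 3-furyl member. Does this distance go along with the barrier?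

Among the five members, in five of the six pairs that differ in both, the lower barrier in electronic energy above the separated molecules at ωB97M-V/def2-TZVP//B3LYP-D3(BJ)/def2-SVP in the gas phase goes with the longer C9-C4 distance at the transition state, in the other one with the shorter; in three further pairs the barrier differs though that distance does not.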